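Which bonds change in `C[n:1]1[n:5][n:2][c:3](-c2ccc(-c3ccc(Cl)cc3)cc2)[n:6]1>>C[N-:1][N+:6]#[C:3]c1ccc(-c2ccc(Cl)cc2)cc1.[N:5]#[N:2]`, and how far apart do two kinds of calculation on one set of geometries place the barrier of this step?

The step drawn here, read from left to right, is a loss of dinitrogen from a 2,5-disubstituted tetrazole to a nitrile imine.

Two bonds have to be broken, C3-N2 and N1-N5, and no bond has to be made between atoms that are apart in the reactant; C3-N6 and N5-N2 are the two bonds that gain order. The reactant is a five-membered ring of four nitrogen atoms and one carbon atom, and the ring runs N1, N5, N2, C3, N6 and back to N1. In one alternating drawing of that ring, N5 and N2 share a double bond, C3 and N6 share a double bond, and N1 is joined by single bonds to N5 and N6. N1 carries the methyl group. C3 carries the other substituent, a phenyl ring; para to C3 that ring bears a second phenyl ring, and chlorine stands para to the link between the two rings. N2, N5 and N6 carry no substituent.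

Breaking C3-N2 and N1-N5 opens the ring on both sides of the pair N5 and N2, which leaves as a separate molecule of dinitrogen with N5-N2 as a triple bond. The other product is an open chain. In it N1 bears the methyl group and a formal negative charge, N6 bears a formal positive charge, and C3-N6 is a triple bond, with C3 holding the biaryl group.

Counted from the reactant at its lowest located minimum: electronic energies, gas phase, geometries from B3LYP-D3(BJ)/def2-SVP throughout. From B3LYP/def2-SVP to B3LYP-D3(BJ)/def2-SVP this step's barrier goes from 44.2 kcal/mol to 44.0 kcal/mol: by -0.2 kcal/mol. In its class, 125 steps computed alike, the same change comes to 0.0 kcal/mol in the median and to between -0.5 kcal/mol and +0.2 kcal/mol in eight of ten: this step lies inside that span. The class's median move, 0.0 kcal/mol, is small: what counts on a next step of this class computed alike is the allowance: the barrier at B3LYP/def2-SVP with the median added came within 0.5 kcal/mol of the barrier at B3LYP-D3(BJ)/def2-SVP in eight of ten or more of these steps. This step's own sum, 44.2 kcal/mol, misses its barrier at B3LYP-D3(BJ)/def2-SVP by 0.2 kcal/mol: within the allowance.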